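I start with the frontier orbitals, and for that I need the two molecules: partner A is `CC(C)/[CH:8]=[S+:5]/[O-:4]`, which bears O4, S5 and C8, and partner B is `C[C:7]#[C:9]CO`, which bears C7 and C9. Partner A has the HOMO of partner A at -6.6 eV at B3LYP-D3(BJ)/def2-SVP and the LUMO of partner A at -1.9 eV at B3LYP-D3(BJ)/def2-SVP. Partner B has the HOMO of partner B at -7.0 eV at B3LYP-D3(BJ)/def2-SVP and the LUMO of partner B at 0.7 eV at B3LYP-D3(BJ)/def2-SVP. Which filled orbital should I pair with which empty one? I take both pairings and compare them. The gap from the HOMO of partner A to the LUMO of partner B at B3LYP-D3(BJ)/def2-SVP, 7.3 eV, is larger than the gap from the HOMO of partner B to the LUMO of partner A at B3LYP-D3(BJ)/def2-SVP, 5.0 eV. I note that and move on to the structures.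

The step as drawn is `CC(C)/[CH:8]=[S+:5]/[O-:4].C[C:7]#[C:9]CO>>CC(C)[C@@H:8]1[S:5][O:4][C:9](CO)=[C:7]1C`. The step drawn here, read from left to right, is a 1,3-dipolar cycloaddition of a sulfine (a thiocarbonyl oxide) to an alkyne. This sulfine has two forms, and this step starts from the one with the larger group on carbon across from the oxygen; its barrier and reaction energy count from that form alone.

I read off the labels. Two bonds form: C8-C7 and O4-C9. C8-S5 drops to a single bond. C7-C9 is drawn triple on the left and double on the right. The product ring holds five atoms: C8, S5, O4, C9 and C7. C8 bears an isopropyl group, C7 a methyl group and C9 a hydroxymethyl group. So I have three questions. How long are the new contacts at the saddle point? Does one new bond start moving ahead of the other? Where on the path does the saddle point lie?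

I go to the saddle point. The optimised structure has C8-C7 at 2.13 Å and O4-C9 at 2.30 Å at the transition state. Now I need a measure of progress: by bond order is meant the Wiberg bond order in the IAO basis, by charge the IAO charge, at B3LYP-D3(BJ)/def2-SVP. The bond order of C8-C7 at the transition state, 0.40, is larger than that of O4-C9, 0.24. C8-C7 stands at 40% of its change in bond order at the transition state, and O4-C9 stands at 23% of its change in bond order. Along the path C8-C7 changes before O4-C9. I also check the drawn multiple bonds: the saddle point has a C8-S5 bond order of 1.30 at the transition state and a C7-C9 bond order of 2.38. The shape of the path comes next: along the path the bonds change in one stage. I place the saddle point on it: on average the two forming bonds stand at 31% of their change in bond order at the transition state, and this is an early transition state.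

Which partner gives electrons? In the calculation, partner B has given up 0.07 e of charge at the transition state, and partner A has taken up 0.07 e of charge at the transition state.

How high is the climb? I fix the terms: here the level is ωB97M-V/def2-TZVP//B3LYP-D3(BJ)/def2-SVP in the gas phase, energies are told in electronic energy and a barrier is measured from the complex of the two partners, save where something else is named. The calculation gives a 26.7 kcal/mol barrier in electronic energy above the complex of the two partners at ωB97M-V/def2-TZVP//B3LYP-D3(BJ)/def2-SVP in the gas phase.

What does it cost to bend each partner into shape? The electronic distortion energy of partner A at B3LYP-D3(BJ)/def2-SVP in the gas phase, 14.7 kcal/mol, and that of partner B, 13.9 kcal/mol, are about the same. I balance that cost against the attraction between them: the 14.7 kcal/mol of electronic energy to distort partner A, the 13.9 kcal/mol of electronic energy to distort partner B and the electronic interaction energy of -22.6 kcal/mol between them add up to the barrier of 6.0 kcal/mol in electronic energy above the separated molecules at B3LYP-D3(BJ)/def2-SVP in the gas phase.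

Where does the step end? The path closes with a reaction energy of -45.2 kcal/mol in electronic energy between the minima at the two ends of the path at ωB97M-V/def2-TZVP//B3LYP-D3(BJ)/def2-SVP in the gas phase.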